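The groups at the reacting atoms can be read off the reaction as drawn, `C[C:1](=O)[O:6]/[CH:5]=[C:4](/Oc1ccccc1)[C:3](C)=[O:9]>>C[C:1](=O)[O:9]/[C:3](C)=[C:4](/Oc1ccccc1)[CH:5]=[O:6]`. As drawn, from left to right, this step is a 1,5-shift of an acyl group between the two oxygens of an enol ester of a 1,3-dicarbonyl compound.

The reactant `C[C:1](=O)[O:6]/[CH:5]=[C:4](/Oc1ccccc1)[C:3](C)=[O:9]` has a chain of three carbons, C3, C4 and C5, and each of them bears an oxygen. C5 holds one hydrogen and the ester oxygen O6, and a double bond joins it to C4. O6 links C5 to C1, the carbonyl carbon of an acetyl group, and C1 carries a methyl group and a carbonyl oxygen of its own. These two groups on C1 belong to the acetyl group on both sides of the arrow. C4 bears a phenoxy group, whose oxygen and phenyl ring keep all their bonds. C3 is a ketone carbon: it bears a methyl group, a double bond joins it to O9, and a single bond joins it to C4.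

One bond forms and one breaks at C1: O9-C1 forms and O6-C1 breaks, so the acetyl group ends on O9. Along the chain between the two oxygens, four bonds change in the same step. C5-O6 rises to a double bond and C3-C4 rises to a double bond, while O9-C3 drops to a single bond and C4-C5 drops to a single bond.

What is new in the product `C[C:1](=O)[O:9]/[C:3](C)=[C:4](\[CH:5]=[O:6])Oc1ccccc1` is an aldehyde group at C5, with O6 as its carbonyl oxygen, and an enol acetate at C3, with O9 as its ester oxygen.

B3LYP-D3(BJ)/def2-SVP, gas phase, for energies, geometries and harmonic frequencies alike; in this class one molecule passes through the saddle point, and both barriers count from the reactant at its lowest located minimum. Vibrations keep half a quantum each even at absolute zero: the zero-point energy; its change on the way to the saddle point goes into the barrier. The barrier goes from 14.6 kcal/mol in electronic energy to 14.0 kcal/mol with zero-point energy: by -0.6 kcal/mol. 213 reactions of the class are counted: their median correction is -0.5 kcal/mol, and four of five run from -0.9 kcal/mol to -0.3 kcal/mol. Taking 0.5 kcal/mol off the electronic barrier of each of these reactions gave the one with zero-point energy to within 0.4 kcal/mol in at least four cases in five: the margin to keep. 14.6 kcal/mol less 0.5 kcal/mol leaves 14.1 kcal/mol; computed: 14.0 kcal/mol; the gap, 0.1 kcal/mol, lies inside the margin.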